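`Fc1ccc([C:4]#[N+:5][O-:1])cc1.Cl[CH:9]=[CH2:3]`

Exam question: for the step below, how high is the barrier at each of three levels of theory on one set of geometries, and how far does each number differ from that of the geometry's own level?

The ring of five reacting atoms at the saddle point, O1, N5, C4, C3 and C9, belongs to the step `Fc1ccc([C:4]#[N+:5][O-:1])cc1.Cl[CH:9]=[CH2:3]>>Fc1ccc([C:4]2=[N:5][O:1][C@H:9](Cl)[CH2:3]2)cc1`. As drawn, from left to right, this step is a 1,3-dipolar cycloaddition of a nitrile oxide to an alkene. In the first reactant, C4 carries the fluorophenyl group and is triple-bonded to N5, which holds a formal positive charge and bears O1 with a formal negative charge. In the second reactant, C9 carries the chlorine and is double-bonded to the methylene end, C3. Two bonds form: C4-C3 is a new bond between the nitrile carbon and the methylene end, and O1-C9 is a new bond between the oxygen and the chlorine-bearing carbon. C3-C9 drops to a single bond, and C4-N5 is drawn as a double bond on the product side. The product `Fc1ccc([C:4]2=[N:5][O:1][C@H:9](Cl)[CH2:3]2)cc1` is a ring of five atoms, with chlorine on C9 and the fluorophenyl group on C4.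

The saddle point and the minima on both sides were optimised at B3LYP-D3(BJ)/def2-SVP, and every other level is a single point on those geometries. What barrier does each level give, and how far does each differ from the geometry's own level? Here the level is B3LYP-D3(BJ)/def2-SVP in the gas phase, energies are told in electronic energy and a barrier is measured from the separated molecules, save where something else is named. For the geometry's own level, the calculation gives a barrier of 9.5 kcal/mol at B3LYP-D3(BJ)/def2-SVP in the gas phase, in electronic energy, above the separated molecules. Changing the basis set alone brings a barrier of 8.0 kcal/mol at B3LYP-D3(BJ)/6-31G(d)//B3LYP-D3(BJ)/def2-SVP in the gas phase, in electronic energy, above the separated molecules. Changing the functional alone brings a barrier of 9.7 kcal/mol at PBE0-D3(BJ)/def2-SVP//B3LYP-D3(BJ)/def2-SVP in the gas phase, in electronic energy, above the separated molecules.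

Now the reaction energies, taken in the same order. The geometry's own level yields a -46.8 kcal/mol reaction energy at B3LYP-D3(BJ)/def2-SVP in the gas phase, in electronic energy, between the separate, relaxed molecules of the two sides. The changed basis set yields a -50.9 kcal/mol reaction energy at B3LYP-D3(BJ)/6-31G(d)//B3LYP-D3(BJ)/def2-SVP in the gas phase, in electronic energy, between the separate, relaxed molecules of the two sides. The changed functional yields a -53.1 kcal/mol reaction energy at PBE0-D3(BJ)/def2-SVP//B3LYP-D3(BJ)/def2-SVP in the gas phase, in electronic energy, between the separate, relaxed molecules of the two sides.

That leaves the shifts in the barrier against the geometry's own level. For the basis set, from B3LYP-D3(BJ)/def2-SVP to B3LYP-D3(BJ)/6-31G(d)//B3LYP-D3(BJ)/def2-SVP the barrier, counted from the separated molecules, falls by 1.5 kcal/mol; both barriers are in electronic energy in the gas phase. For the functional, from B3LYP-D3(BJ)/def2-SVP to PBE0-D3(BJ)/def2-SVP//B3LYP-D3(BJ)/def2-SVP the barrier, counted from the separated molecules, moves by 0.2 kcal/mol: the two values count as about the same; both barriers are in electronic energy in the gas phase.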